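`CC(C)[S@@:7]([CH2:5][CH:9]=[CH2:2])=[O:6]`

A: Two bonds carry the step. C2-O6 forms and C5-S7 breaks. The labelled reaction is `CC(C)[S@@:7]([CH2:5][CH:9]=[CH2:2])=[O:6]>>CC(C)[S:7][O:6][CH2:2][CH:9]=[CH2:5]`.

B: Read me the connections in the starting material.

A: In `CC(C)[S@@:7]([CH2:5][CH:9]=[CH2:2])=[O:6]` the sulfur S7 bears the oxygen O6, an isopropyl group and the allyl chain. The chain is attached through the methylene C5. C9 is the middle carbon, and C2 is the terminal alkene carbon.

B: And in the product?

A: In `CC(C)[S:7][O:6][CH2:2][CH:9]=[CH2:5]` the oxygen O6 stands between S7 and C2. The allyl chain is turned round. C2-C9 and S7-O6 each drop to a single bond, and C9-C5 rises to a double bond. C5 is now the free alkene end.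

B: Count the reacting atoms for me.

A: S7, O6, C2, C9 and C5. At the saddle point they form a ring of five atoms.

B: The geometries come from where?

A: The saddle point and the minima on both sides were optimised at B3LYP-D3(BJ)/def2-SVP. Every other level is a single point on those structures.

B: Then two questions are open. How high is the barrier at the geometry's own level, and what does each other level give for it? State your convention.

A: Throughout, the level is B3LYP-D3(BJ)/def2-SVP in the gas phase and the energies are given in electronic energy, unless something else is named; a barrier is counted from the reactant at its lowest located minimum. The calculation gives a barrier in electronic energy above the reactant at its lowest located minimum at B3LYP-D3(BJ)/def2-SVP in the gas phase that comes to 14.8 kcal/mol.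

B: Go through the other levels, one name after another.

A: With the basis set changed, the calculation gives a barrier in electronic energy above the reactant at its lowest located minimum at B3LYP-D3(BJ)/def2-TZVP//B3LYP-D3(BJ)/def2-SVP in the gas phase that comes to 21.0 kcal/mol. Next the calculation gives a barrier in electronic energy above the reactant at its lowest located minimum at M06-2X/def2-SVP//B3LYP-D3(BJ)/def2-SVP in the gas phase that comes to 20.4 kcal/mol. Then comes a barrier in electronic energy above the reactant at its lowest located minimum at PBE0-D3(BJ)/def2-SVP//B3LYP-D3(BJ)/def2-SVP in the gas phase that comes to 18.3 kcal/mol.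

B: And the two remaining levels?

A: One of them yields a barrier in electronic energy above the reactant at its lowest located minimum at ωB97M-V/def2-TZVP//B3LYP-D3(BJ)/def2-SVP in the gas phase that comes to 27.4 kcal/mol. The other yields a barrier in electronic energy above the reactant at its lowest located minimum at ωB97X-D/def2-TZVP//B3LYP-D3(BJ)/def2-SVP in the gas phase that comes to 28.1 kcal/mol.

B: What about the reaction energy?

A: At the geometry's own level the calculation gives a -7.8 kcal/mol reaction energy in electronic energy between the separate, relaxed molecules of the two sides at B3LYP-D3(BJ)/def2-SVP in the gas phase. The second level gives a 4.5 kcal/mol reaction energy in electronic energy between the separate, relaxed molecules of the two sides at B3LYP-D3(BJ)/def2-TZVP//B3LYP-D3(BJ)/def2-SVP in the gas phase. The calculation also gives a -12.0 kcal/mol reaction energy in electronic energy between the separate, relaxed molecules of the two sides at M06-2X/def2-SVP//B3LYP-D3(BJ)/def2-SVP in the gas phase and a -6.5 kcal/mol reaction energy in electronic energy between the separate, relaxed molecules of the two sides at PBE0-D3(BJ)/def2-SVP//B3LYP-D3(BJ)/def2-SVP in the gas phase. The remaining pair gives a 2.1 kcal/mol reaction energy in electronic energy between the separate, relaxed molecules of the two sides at ωB97M-V/def2-TZVP//B3LYP-D3(BJ)/def2-SVP in the gas phase and a 3.6 kcal/mol reaction energy in electronic energy between the separate, relaxed molecules of the two sides at ωB97X-D/def2-TZVP//B3LYP-D3(BJ)/def2-SVP in the gas phase.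

B: Now the shifts of the barrier, same order.

A: According to the calculation, going from B3LYP-D3(BJ)/def2-SVP to B3LYP-D3(BJ)/def2-TZVP//B3LYP-D3(BJ)/def2-SVP, in electronic energy in the gas phase, raises the barrier, counted from the reactant at its lowest located minimum, by 6.3 kcal/mol. Going from B3LYP-D3(BJ)/def2-SVP to M06-2X/def2-SVP//B3LYP-D3(BJ)/def2-SVP, in electronic energy in the gas phase, raises the barrier, counted from the reactant at its lowest located minimum, by 5.7 kcal/mol. Going from B3LYP-D3(BJ)/def2-SVP to PBE0-D3(BJ)/def2-SVP//B3LYP-D3(BJ)/def2-SVP, in electronic energy in the gas phase, raises the barrier, counted from the reactant at its lowest located minimum, by 3.5 kcal/mol.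

B: And the final two?

A: Going from B3LYP-D3(BJ)/def2-SVP to ωB97M-V/def2-TZVP//B3LYP-D3(BJ)/def2-SVP, in electronic energy in the gas phase, raises the barrier, counted from the reactant at its lowest located minimum, by 12.7 kcal/mol. Going from B3LYP-D3(BJ)/def2-SVP to ωB97X-D/def2-TZVP//B3LYP-D3(BJ)/def2-SVP, in electronic energy in the gas phase, raises the barrier, counted from the reactant at its lowest located minimum, by 13.4 kcal/mol.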